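The groups on the reacting atoms can be read off `C[C:1]1(/[C:9](=[CH:7]/N)[NH2:2])CC1N>>C[C:1]1([CH:7](N)[C-:9]=[NH2+:2])CC1N`. C1 is a carbon of a three-membered ring and carries a methyl group; its neighbours in that ring are a methylene carbon and a carbon with an amino group. C9, bonded to C1, carries the amino group of N2 and is double-bonded to C7. C7 carries a further amino group and one hydrogen.

What changes between the two sides? C1-C7 forms and C1-C9 breaks, so C1 passes from C9 to C7. C9-C7 drops to a single bond, and C9-N2 rises to a double bond. The drawn product has a formal negative charge on C9 and a formal positive charge on N2. The three-membered ring stands on both sides.

What shape does the saddle point have? Three of the four labelled atoms form a ring there, and a bond that changes lies outside it. The saddle point and the minima on both sides were optimised at B3LYP-D3(BJ)/def2-SVP in the gas phase, and every other level here is a single point on those geometries.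

How high is the barrier at the geometry's own level, and how far apart do the two ends lie? What follows is electronic energy at B3LYP-D3(BJ)/def2-SVP in the gas phase wherever nothing else is named, with each barrier counted from the minimum at the reactant end of the path. The step faces a 66.9 kcal/mol barrier in electronic energy above the minimum at the reactant end of the path at B3LYP-D3(BJ)/def2-SVP in the gas phase. It closes with a 37.4 kcal/mol reaction energy in electronic energy between the minima at the two ends of the path at B3LYP-D3(BJ)/def2-SVP in the gas phase.

What do the other levels give on these geometries? Next comes B3LYP/def2-SVP, which shares its basis set with the geometry's own level. With this single point the step faces a 67.5 kcal/mol barrier in electronic energy above the minimum at the reactant end of the path at B3LYP/def2-SVP//B3LYP-D3(BJ)/def2-SVP in the gas phase. Its end point comes with a 38.2 kcal/mol reaction energy in electronic energy between the minima at the two ends of the path at B3LYP/def2-SVP//B3LYP-D3(BJ)/def2-SVP in the gas phase. How large is the shift in the barrier? In electronic energy in the gas phase, the change from B3LYP-D3(BJ)/def2-SVP to B3LYP/def2-SVP//B3LYP-D3(BJ)/def2-SVP moves the barrier, counted from the minimum at the reactant end of the path, by 0.7 kcal/mol, which counts as about the same.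

The remaining level differs from the geometry's own level in functional and in basis set. What does this single point give for the step? Here the step faces a 66.5 kcal/mol barrier in electronic energy above the minimum at the reactant end of the path at ωB97M-V/def2-TZVP//B3LYP-D3(BJ)/def2-SVP in the gas phase. The path ends with a 34.8 kcal/mol reaction energy in electronic energy between the minima at the two ends of the path at ωB97M-V/def2-TZVP//B3LYP-D3(BJ)/def2-SVP in the gas phase. And the shift in the barrier this time? In electronic energy in the gas phase, the change from B3LYP-D3(BJ)/def2-SVP to ωB97M-V/def2-TZVP//B3LYP-D3(BJ)/def2-SVP moves the barrier, counted from the minimum at the reactant end of the path, by 0.4 kcal/mol, which counts as about the same.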